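Let's start with the bonds. In `C[Si](C)(C)C/[N:2]=[CH:8]/[CH:3]=[CH:5]\[O:4][C:7](C)=O>>C[Si](C)(C)C[N:2]([C:7](C)=O)/[CH:8]=[CH:3]\[CH:5]=[O:4]`, N2-C7 forms and O4-C7 breaks. What happens to the chain between them? Read along it from nitrogen to oxygen: N2-C8 drops to a single bond, C8-C3 rises to a double bond, C3-C5 drops to a single bond, and C5-O4 rises to a double bond. C7 keeps its methyl group and its carbonyl oxygen, and the trimethylsilylmethyl group stays on N2.

The step drawn here, read from left to right, is a 1,5-shift of an acyl group from oxygen to nitrogen.

Now you have the structures, so what is open? How high is the barrier for this step? And how far does that number differ from one level to the next?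

The level is B3LYP-D3(BJ)/def2-SVP in the gas phase and the energies are given in electronic energy, unless something else is named; a barrier is counted from the reactant at its lowest located minimum. That level is where the saddle point and the minima on both sides were optimised, and every other level you meet in this case is a single point on those geometries.

For this saddle point, the calculation gives a barrier in electronic energy above the reactant at its lowest located minimum at B3LYP-D3(BJ)/def2-SVP in the gas phase that comes to 7.9 kcal/mol. The first single point brings a barrier in electronic energy above the reactant at its lowest located minimum at M06-2X/def2-TZVP//B3LYP-D3(BJ)/def2-SVP in the gas phase that comes to 10.5 kcal/mol. The second single point brings a barrier in electronic energy above the reactant at its lowest located minimum at ωB97X-D/def2-TZVP//B3LYP-D3(BJ)/def2-SVP in the gas phase that comes to 10.4 kcal/mol.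

What about the two ends of the step, left side against right side? On the optimised minima you get a reaction energy of -8.6 kcal/mol in electronic energy between the separate, relaxed molecules of the two sides at B3LYP-D3(BJ)/def2-SVP in the gas phase. The first single point brings a reaction energy of -7.1 kcal/mol in electronic energy between the separate, relaxed molecules of the two sides at M06-2X/def2-TZVP//B3LYP-D3(BJ)/def2-SVP in the gas phase. The second one brings a reaction energy of -9.4 kcal/mol in electronic energy between the separate, relaxed molecules of the two sides at ωB97X-D/def2-TZVP//B3LYP-D3(BJ)/def2-SVP in the gas phase.

Back to the barrier. How far does each single point stand from the geometry's own level? Take them in the same order. Going from B3LYP-D3(BJ)/def2-SVP to M06-2X/def2-TZVP//B3LYP-D3(BJ)/def2-SVP, in electronic energy in the gas phase, raises the barrier, counted from the reactant at its lowest located minimum, by 2.6 kcal/mol. For the second single point, going from B3LYP-D3(BJ)/def2-SVP to ωB97X-D/def2-TZVP//B3LYP-D3(BJ)/def2-SVP, in electronic energy in the gas phase, raises the barrier, counted from the reactant at its lowest located minimum, by 2.5 kcal/mol.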